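`C[C:6]1(C)[CH:7]=[C:9](c2cc(F)cc(F)c2)[CH:4]=[CH:2][S:3]1`

Two methyl groups sit on C6, the saturated ring carbon bonded to sulfur, and a phenyl ring with fluorine at both meta positions sits on C9, in the reaction as drawn: `C[C:6]1(C)[CH:7]=[C:9](c2cc(F)cc(F)c2)[CH:4]=[CH:2][S:3]1>>C[C:6](C)=[CH:7]/[C:9](c1cc(F)cc(F)c1)=[CH:4]\[CH:2]=[S:3]`. The step drawn here, read from left to right, is a six-electron ring opening of a 2H-thiopyran, in which the bond from sulfur to the saturated ring carbon breaks, to an open-chain thiocarbonyl compound with a cis middle double bond. The reactant is a ring of six atoms, five carbons and S3, and the product is an open chain with C6 at one end and S3 at the other. Each side is one molecule, and the two are isomers. S3-C6 breaks, and no pair of atoms that is apart in the reactant is bonded in the product. S3 has two carbon neighbours in the reactant and one in the product. The new double bonds of the product lie at alternate positions along the chain: C6-C7 rises to a double bond, C9-C4 rises to a double bond, and S3-C2 rises to a double bond. The double bonds of the ring are gone from the positions between them: C7-C9 drops to a single bond, and C4-C2 drops to a single bond. C2 bears one hydrogen, and that hydrogen stands on the thiocarbonyl carbon of the product. C7 and C4 bear one hydrogen each. Geometries, harmonic frequencies and energies are all computed at B3LYP-D3(BJ)/def2-SVP in the gas phase; both reaction energies are differences between the reactant and the product, each at its lowest located minimum, product side less reactant side; in this class one molecule becomes another. For this step the calculation gives a reaction energy of 13.2 kcal/mol in electronic energy and of 12.3 kcal/mol with zero-point energy: its correction is -0.9 kcal/mol. Zero-point energy is what vibrations hold even at absolute zero; the number of molecules stays the same, so no free motion is traded for vibration: the correction comes from vibrations that have grown stiffer or softer. Whatever the class, over 14,077 computed steps in which one molecule becomes another, the largest with 26 non-hydrogen atoms, the median correction is 0.0 kcal/mol, four in five from -0.9 kcal/mol to +1.8 kcal/mol; without a class to go by, the estimate is the electronic reaction energy itself, give or take 1.8 kcal/mol. Narrowed to this class (290 counted steps) the median correction is -1.0 kcal/mol and four in five fall between -1.2 kcal/mol and -0.8 kcal/mol; this step's own correction lies inside that range. On a further step of the class the estimate of the reaction energy with zero-point energy is its electronic reaction energy less 1.0 kcal/mol, give or take 0.2 kcal/mol, as far as that range reaches from the median; a margin here is on the correction alone, not on the reaction energy's own accuracy. Here the rule by the count of molecules leaves 13.2 kcal/mol as it stands, and the calculation gives 12.3 kcal/mol: a gap of 0.9 kcal/mol, inside that rule's margin of 1.8 kcal/mol. With the class's median instead, 13.2 kcal/mol less 1.0 kcal/mol makes 12.2 kcal/mol, 0.1 kcal/mol away from the computed 12.3 kcal/mol, inside the class's margin of 0.2 kcal/mol; of the two the class's rule lands nearer.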